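Ring atoms and a methyl group flank the turning bond in `n1c(c2ncccc2[nH]1)Nc1c[cH:8][c:3]2[c:7](-[n:6]3[c:4]([CH3:2])cc(C)[n:5]3)[n:1]ccc2c1` (molecule A), where N6 of a dimethylpyrazole is bonded to C7 of an isoquinoline. Around N6-C7 of molecule A, N5 is bare, C4 bears a methyl group, N1 is bare and C3 belongs to a fused ring. The benzene ring of the isoquinoline carries an amino bridge to a fused pyrazolopyridine, a group far from N6-C7. The origin of energies and structures is OrbMol v2, which is a neural network potential. Neighbours of the same sort appear in `FC(F)(Oc1cc2c([c:13]([n:15]([c:9]2[cH:16]c1)-[c:12]1[n:10]oc2[c:14]1[cH:17]cc(OC)c2)[CH3:11])Cc1cc(O[C@H](C)C(O)=O)ccc1Cl)F` (molecule B), where N15 of an indole is bonded to C12 of a benzisoxazole. Next to the axis of molecule B, C13 bears a methyl group, C9 belongs to a fused ring, C14 belongs to a fused ring and N10 is bare. Each of the two bonds joins aromatic ring systems, and each has four flanking ring atoms. Alike in the two drawings are the methyl group on the ring that supplies the nitrogen end and the ring nitrogen beside the carbon end. The ring at the nitrogen end differs: an unfused pyrazole in molecule A, an indole in molecule B. Further out, molecule B carries a methoxy group on the benzisoxazole, a trifluoromethoxy group on the indole, and a chlorinated benzyl arm whose ether oxygen links a propanoic acid. The molecules differ in more than the groups next to the axis. What does the turn cost in each case? In each the step is a biaryl-type turn through the plane. The path of molecule A comes first. Going through the plane brings C4 of molecule A past N1 and N5 past C3. At the saddle point the twist of one ring against the other of molecule A comes to 0°; it is about 45° at the start and about 45° at the end. Where C4 of molecule A passes N1, the nearest approach is H2···N1 at 2.58 Å; where N5 of molecule A passes C3, the nearest approach is N5···H8 at 2.11 Å. N6-C7 of molecule A is 1.42 Å at all three points. The same motion then follows at N15-C12. In the flat form of molecule B C13 lines up with N10, and C9 with C14. The twist of one ring against the other of molecule B goes from about 50° at the start to 15° at the saddle point and to about 50° at the end. Where C13 of molecule B passes N10, the nearest approach is H11···N10 at 2.49 Å; at the saddle point, where C9 of molecule B meets C14, H16···H17 is down to 1.68 Å. N15-C12 of molecule B is 1.39 Å at the start, 1.41 Å at the transition state and 1.39 Å at the end. The angle N15-C12-N10 of molecule B goes from 121° at the start to 116° at the transition state and to 121° at the end. The energies of the two paths come next. The zero is the starting minimum, with gas-phase electronic energy. The profiles give a climb of 2.9 kcal/mol to the saddle point for molecule A and a saddle point 13.2 kcal/mol above the start for molecule B. A single starting conformer stands behind each barrier. The end minus the start of molecule A is 0.1 kcal/mol, too little to call one the lower; the end minus the start of molecule B comes to 0.2 kcal/mol, and the two count as level. The potential imitates ωB97M-V/def2-TZVPD. Each profile runs from a start through a saddle point to an end drawn alike. Each molecule has one computed transition state here, and more may exist. Set side by side, the two profiles read as follows. Molecule A passes over a barrier 10.3 kcal/mol lower than that of molecule B.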